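`Clc1ccc(/[CH:7]=[S+:1]/[O-:8])cc1.C[C:5]#[C:2]C(F)(F)F>>C[C:5]1=[C:2](C(F)(F)F)[C@@H:7](c2ccc(Cl)cc2)[S:1][O:8]1`

`CC(C)/[CH:7]=[S+:1]/[O-:8].C[C:5]#[C:2]C(F)(F)F>>CC(C)[C@@H:7]1[S:1][O:8][C:5](C)=[C:2]1C(F)(F)F`

The two reactions shown share their class: either one, taken from left to right as drawn, is a 1,3-dipolar cycloaddition of a sulfine (a thiocarbonyl oxide) to an alkyne.

One swap separates the two drawings: a 4-chlorophenyl group in the 4-chlorophenyl member, an isopropyl group in the isopropyl member. Left-hand side of each member: two separate molecules. One is the sulfine, with C7 double-bonded to S1; S1 carries a formal plus charge and is bonded to O8, which carries a formal minus charge. C7 also bears one hydrogen and the swapped group. The other molecule is the alkyne, with C5 and C2 joined by a triple bond, a methyl group on C5 and a trifluoromethyl group on C2. Right-hand side of each member: one molecule containing a ring of five atoms, running C7, S1, O8, C5, C2 and back to C7. Two bonds form, C7-C2 and O8-C5. No pair of bonded atoms comes apart. C7-S1 drops to a single bond. C2-C5 is drawn triple on the left and double on the right. The formal charges on S1 and O8 are gone on the right. The swapped group sits directly on C7 on both sides, so it is attached to an atom whose bonds change: on the left to the carbon end of C7-S1, on the right to a ring carbon bonded to both S1 and C2.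

Structures are not part of the comparison: reactants and products are those optimised at B3LYP-D3(BJ)/def2-SVP for both levels; lower means further towards the negative; at 1.0 kcal/mol or less apart, two reaction energies are too close to call; either member's reaction energy is a difference between the separate, relaxed molecules of the two sides: right-hand side less left-hand side; the reaction energies compared are electronic ones, for the gas phase.

At B3LYP-D3(BJ)/def2-SVP the 4-chlorophenyl member shows a reaction energy of -67.0 kcal/mol, the isopropyl member one of -72.4 kcal/mol; the isopropyl member's reaction energy is the lower of the two, by 5.4 kcal/mol.

The reaction energies at ωB97M-V/def2-TZVP are -57.7 kcal/mol (the 4-chlorophenyl member) and -59.4 kcal/mol (the isopropyl member), so that the isopropyl member lies 1.7 kcal/mol lower.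

The difference, the isopropyl member's reaction energy less the 4-chlorophenyl member's, is what a formal exchange would cost or give: the isopropyl member's reaction forwards together with the 4-chlorophenyl member's backwards.

As the level changes, the 4-chlorophenyl member's reaction energy shifts by +9.3 kcal/mol, the isopropyl member's by +13.0 kcal/mol; that takes the difference from -5.4 kcal/mol to -1.7 kcal/mol: a change of 3.7 kcal/mol.

In this class, where 566 pairs of 461 reactions are counted, signs aside, the median is 11.6 kcal/mol for a reaction energy's shift and 0.6 kcal/mol for a difference's change, and 1.8 kcal/mol bounds the change in eight pairs out of ten; 435 pairs can be ranked at B3LYP-D3(BJ)/def2-SVP, and at ωB97M-V/def2-TZVP the ranking is unchanged in 374, reversed in none and lost, as too close, in 61; that count includes this pair.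

Looking ahead to the next pair of this class, the difference at ωB97M-V/def2-TZVP can be put equal to the one at B3LYP-D3(BJ)/def2-SVP, a rule that is off by 1.8 kcal/mol or less eight times out of ten; the lower member stays the lower in 374 of 435 pairs that can be ranked; the 0.6 kcal/mol of a difference compares with 11.6 kcal/mol for a reaction energy on its own: at least double; the accuracy of either level is not what these counts test.

Held against that rule, this pair's difference changes by 3.7 kcal/mol, outside the rule's 1.8 kcal/mol; at B3LYP-D3(BJ)/def2-SVP as at ωB97M-V/def2-TZVP, the lower reaction energy belongs to the isopropyl member.

How often such an estimate holds was counted on some computed cases of the class; for further cases it may hold less often.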